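The bonds that form and break are the place to begin, and the drawing carries them: `[CoH:6]<-1(<-[C-:3]#[O+])(<-[P:1](C)(C)C)(<-[C-]#[O+])<-[CH2:5]=[CH:4]1[C@]1(CC2[C@H](O)C=C[C@@H](O)C=2C[C@H]1C(C)=C)C>>[Co:6](<-[C-]#[O+])(<-[C-:3]#[O+])([CH2:5][CH2:4][C@@]1(C)CC2[C@H](O)C=C[C@@H](O)C=2C[C@H]1C(=C)C)<-[P:1](C)(C)C`. C4-H6 forms, and Co6-H6 and Co6-C4 pass into an agostic contact. The step is a hydride shift from cobalt to the inner carbon of a bound alkene. H6 is the atom that moves; C5 is the terminal methylene carbon of the alkene, and C4 is the alkene carbon that bears the ring system. Both geometries and energies were obtained with OrbMol v2, a neural network potential; OrbMol v2 aims to copy ωB97M-V/def2-TZVPD, and a small network taught at this level on like steps corrected both geometries and energies.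

Arrows mark atoms through which ligands lend electrons to the metal, and arrows from neighbouring carbons stand for one side-on hold. Here the side-on hold belongs to C4 and C5, and H6 sits directly on Co6 beside it. In the starting complex Co6 holds trimethylphosphine and two carbon monoxide ligands. The carbon attached to C4 is a quaternary ring carbon that also carries a methyl group. It belongs to a pair of fused carbon rings: the outer ring carries hydroxyl groups and a ring alkene, the inner ring carries an isopropenyl group, and the fusion bond is itself a carbon-carbon double bond. In the drawing of the end, Co6 still holds the phosphine and both carbonyl ligands and has a single bond to C5, while C4 is a methylene group between C5 and the quaternary ring carbon.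

The drawing leaves several matters open. Which spin state applies? The complex was computed as a singlet throughout. Which ligand arrangement is in play? One arrangement of the ligands was computed. What of the isopropenyl group and the ring alkene? No other reactive group of the molecule was examined. How does the alkene lie on the metal? At the start the alkene lies across the line from Co6 to H6, and at the saddle point it is still partly turned. Which ligand neighbours H6? At the start P1 stands beside H6 on Co6, and at the end it still stands beside H6. Does the metal keep any tie to the new C4-H6 bond? At the end H6 and C4 are held by Co6 in an agostic contact that is not drawn.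

The lengths follow, beginning with the atoms in motion. C4-H6 is 1.65 Å at the top and 1.18 Å at the finish. At the top Co6-H6 reads 1.49 Å; it is 1.47 Å at the outset and 1.73 Å at the finish, and the angle Co6-H6-C4 is 84° at the top. At the top Co6-C4 measures 2.11 Å; it is 2.10 Å at the outset and 2.21 Å at the finish. C4-C5 goes from 1.40 Å at the outset to 1.41 Å at the top and to 1.50 Å at the finish, and at the top Co6-C5 is 2.03 Å, at the finish 1.95 Å. Among the ligands, at the outset Co6-P1 is 2.15 Å, at the top 2.20 Å, at the finish 2.21 Å, and Co6-C3 is 1.80 Å at the outset, 1.77 Å at the top and 1.75 Å at the finish.

The energies come last. Numbers mean gas-phase electronic energy, counted from the starting minimum. The path crosses a saddle point 10.4 kcal/mol above the start. One initial conformer stands behind the barrier. The end lies 2.4 kcal/mol above the start, which leaves a barrier of 8.0 kcal/mol for the way back. Zero-point energy is not part of the electronic energies, while a hydrogen moves in this step. Which carbon ends on cobalt was set by the drawing and not found by the calculation.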